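Which bonds have to be made and broken when this molecule closes its ring, `CO[C:6](=[O:7])[N-:2][N+:8]#[C:9]c1ccc(C#N)cc1>>CO[c:6]1[o:7][c:9](-c2ccc(C#N)cc2)[n:8][n:2]1`?

As drawn, from left to right, this step is a ring closure of an N-acyl nitrile imine to a 1,3,4-oxadiazole. The ring closes through the carbonyl oxygen of the alkoxycarbonyl group on nitrogen, not through that group's alkoxy oxygen.

Let us take the bonds one at a time, reading them off the labels. One bond forms, C9-O7, and it is the bond that closes the ring. No bond between two atoms is lost outright, and no atom leaves the molecule; the remaining changes in the drawing are changes of bond order. Look at C6-O7: in the reactant it is the carbonyl double bond, and in the product it drops to a single bond, with O7 standing between C6 and C9. N2-C6 is a single bond on the left, and it rises to a double bond on the right. C9-N8 is a triple bond on the left and a double bond on the right, with the product's ring written in localised bonds.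

Now the two molecules themselves. The reactant is one open-chain molecule with no net charge, in which N2 carries a formal negative charge and N8 a formal positive charge. At the reacting atoms, C6 bears a methoxy group, and C9 bears a benzene ring with a cyano group para to it. The product is likewise one molecule, an oxadiazole drawn without formal charges. Its ring has five members: two nitrogen atoms, two carbon atoms and one oxygen atom.

Throughout this class one molecule becomes another; everything here is at B3LYP-D3(BJ)/def2-SVP in the gas phase, the geometries and harmonic frequencies too; each reaction energy is the difference between the reactant and the product, each at its lowest located minimum: what the product side has, less what the reactant side has. The correction of this step is +1.5 kcal/mol: its reaction energy is -23.0 kcal/mol in electronic energy and -21.5 kcal/mol with zero-point energy. Every vibration keeps some energy even at absolute zero, its zero-point energy; no molecule is gained or lost here, so the correction reflects stiffer or softer vibrations, not more or fewer of them. Whatever the class, over 14,077 computed steps in which one molecule becomes another, the largest with 26 non-hydrogen atoms, the median of the corrections is 0.0 kcal/mol and four in five fall between -0.9 kcal/mol and +1.8 kcal/mol; where no class is known, nothing is added to the electronic reaction energy; keep a margin of 1.8 kcal/mol. In this class by itself 134 steps are counted: a median correction of +1.6 kcal/mol, with four in five from +1.5 kcal/mol to +1.9 kcal/mol; the step told here stands at the lower end of that range. Knowing the class sharpens the estimate: add 1.6 kcal/mol to the electronic reaction energy of a further step to reach the one with zero-point energy, margin 0.3 kcal/mol, that range's farthest reach from its median; the two margins come from how far the corrections scatter; the error of the level itself is in neither. Here the rule by the count of molecules leaves -23.0 kcal/mol as it stands, and the calculation gives -21.5 kcal/mol: a gap of 1.5 kcal/mol, inside that rule's margin of 1.8 kcal/mol. The class's rule yields -23.0 kcal/mol plus 1.6 kcal/mol, that is -21.4 kcal/mol, and leaves 0.1 kcal/mol to the computed -21.5 kcal/mol: inside the class's margin of 0.3 kcal/mol; on this step the class's rule is the closer of the two. On the same geometries the more reliable ωB97M-V/def2-TZVP gives this step an electronic reaction energy of -32.2 kcal/mol.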